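`[H]/[N:9]=[CH:5]/[C:3](=C)[C:6](N)=O`

What happens to this rearrangement when the hydrogen on C5 is swapped for a methyl group?

Let us begin with that single change. The hydrogen member starts from `[H]/[N:9]=[CH:5]/[C:3](=C)[C:6](N)=O`, the methyl member from `[H]/[N:9]=[C:5](\C)[C:3](=C)[C:6](N)=O`, and the two differ in the group on C5 and in nothing else. Now place that group relative to the reacting atoms, using the labelled step of the methyl member, `[H]/[N:9]=[C:5](\C)[C:3](=C)[C:6](N)=O>>C=[C:3]=[C:5](C)[NH:9][C:6](N)=O`. C6 moves from C3 to N9: C6-N9 forms and C6-C3 breaks. C5-N9 drops to a single bond, and C3-C5 rises to a double bond. At the transition state, the reacting atoms form a ring of four atoms.

The varied group therefore sits directly on a reacting atom. C5 stays bonded to both N9 and C3, and the two bonds that form and break lie next to it, at those neighbours. That leaves three questions. What does the group do to the barrier? How do the two bonds at C6 look at each transition state? Where does each step end?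

We need energies now, and they all rest on one convention: the level is ωB97M-V/def2-TZVP//B3LYP-D3(BJ)/def2-SVP in the gas phase and the energies are given in electronic energy, unless something else is named; a barrier is counted from the minimum at the reactant end of the path. For the barrier itself, from the hydrogen member to the methyl member the barrier in electronic energy above the minimum at the reactant end of the path at ωB97M-V/def2-TZVP//B3LYP-D3(BJ)/def2-SVP in the gas phase goes down by 3.7 kcal/mol, from 72.0 kcal/mol to 68.3 kcal/mol.

Now to the transition states, one bond at a time. C5 is bonded to N9, the atom that receives C6. How long is the new bond C6-N9? The optimised structures show a C6-N9 distance of 1.62 Å at the transition state of the hydrogen member and a C6-N9 distance of 1.59 Å at the transition state of the methyl member.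

Then the bond that breaks: how long is C6-C3? In the calculation, C6-C3 at the transition state of the hydrogen member, 2.05 Å, is shorter than that bond at the transition state of the methyl member, 2.10 Å.

Lengths are one measure, and bond orders are another. One word on those: bond orders are Wiberg bond orders in the IAO basis, at B3LYP-D3(BJ)/def2-SVP. How much of its change has each of the two bonds made? Here the two members are about the same in the share of its change in bond order that C6-N9 has made and the share of its change in bond order that C6-C3 has made, all at the transition state.

Next, where does the step end? For the two ends of the path, the reaction energy in electronic energy between the minima at the two ends of the path at ωB97M-V/def2-TZVP//B3LYP-D3(BJ)/def2-SVP in the gas phase for the hydrogen member, 14.6 kcal/mol, and that for the methyl member, 14.2 kcal/mol, are about the same.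

A final pair of numbers lets you judge for yourself how the effect depends on the method. The calculation also gives a barrier for the hydrogen member of 71.8 kcal/mol in electronic energy above the minimum at the reactant end of the path at B3LYP-D3(BJ)/def2-SVP in the gas phase. Beside it stands a barrier for the methyl member of 68.0 kcal/mol in electronic energy above the minimum at the reactant end of the path at B3LYP-D3(BJ)/def2-SVP in the gas phase.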